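The forecaster saw two structures, the bonds that change, the level and the medium. It saw no energy, no length and no charge. From those drawings it had to reason toward a barrier, two lengths and the look of the transition state.

The reaction as drawn is `CC/[C:5](C)=[S+:8]/[O-:9].FC(F)(F)[C:2]#[CH:3]>>CC[C@:5]1(C)[S:8][O:9][CH:3]=[C:2]1C(F)(F)F`. As drawn, from left to right, this step is a 1,3-dipolar cycloaddition of a sulfine (a thiocarbonyl oxide) to an alkyne. Partner A is `CC/[C:5](C)=[S+:8]/[O-:9]`, which bears C5, S8 and O9, and partner B is `[CH:3]#[C:2]C(F)(F)F`, which bears C2 and C3.

What can be read off the drawings? In partner A, C5 carries a methyl and an ethyl group and stands double-bonded to S8. S8 bears the formal positive charge and O9 the formal negative one. In partner B, C2 carries the trifluoromethyl group and is triple-bonded to C3, the terminal carbon with its hydrogen. C5-C2 forms as a new bond, O9-C3 forms as a new bond, C2-C3 drops to a double bond, and C5-S8 drops to a single bond. The product ring holds five atoms: C5, S8, O9, C3 and C2.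

What would somebody expect from these drawings alone? The forecaster reasoned that the methyl and ethyl groups on C5 should make O9 the more nucleophilic end of partner A. It reasoned that the trifluoromethyl group on C2 should make C3 the carbon a nucleophile would approach. The forecaster expected the O9-C3 distance at the transition state to be appreciably shorter than C5-C2. It reasoned that C5-C2 should stay long because C5 would become a quaternary centre and would meet the carbon with the trifluoromethyl group.

The forecaster expected a barrier reduced somewhat by the favourable pairing of the two partners. It expected the loss of the sulfine's stabilization to raise that barrier a little. The forecaster expected a central transition state because the ring would be only partly formed there.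

How many stages does the path have? The path runs in one stage.

How long is the contact between C5 and C2 at the transition state? The optimised structure has C5-C2 at 2.41 Å at the transition state. The forecast of 2.40 Å for C5-C2 is 0.01 Å shorter than the calculated value and counts as a hit. Next comes C5-C2 at 1.53 Å at the product end of the path.

And the contact between the oxygen and the terminal carbon? The same structure has O9-C3 at 1.98 Å at the transition state. The forecast of 2.05 Å for O9-C3 is 0.07 Å longer than the calculated value and counts as a hit. Next comes O9-C3 at 1.34 Å at the product end of the path.

Which pairing of frontier orbitals has the narrow gap? The gap from the HOMO of partner A to the LUMO of partner B at B3LYP-D3(BJ)/def2-SVP, 6.0 eV, is smaller than the gap from the HOMO of partner B to the LUMO of partner A at B3LYP-D3(BJ)/def2-SVP, 7.2 eV.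

What does the climb demand of each partner once the two have been bent to their shapes at the transition state? What follows is enthalpy at ωB97M-V/def2-TZVP on geometries from B3LYP-D3(BJ)/def2-SVP in the gas phase wherever nothing else is named, with each barrier counted from the complex of the two partners. The electronic distortion energy of partner A at B3LYP-D3(BJ)/def2-SVP in the gas phase, 13.8 kcal/mol, is larger than that of partner B, 12.1 kcal/mol. Against that stands an electronic interaction energy of -18.4 kcal/mol between the two distorted partners at the transition state at B3LYP-D3(BJ)/def2-SVP in the gas phase.

How high is the barrier from one level to the next? The barrier in enthalpy above the complex of the two partners in the gas phase, always with the saddle point and the minima on both sides as optimised at B3LYP-D3(BJ)/def2-SVP, comes to 16.6 kcal/mol at B3LYP-D3(BJ)/def2-SVP, 16.4 kcal/mol at B3LYP-D3(BJ)/6-31G(d), 19.7 kcal/mol at M06-2X/6-311+G(d,p), 21.3 kcal/mol at ωB97X-D/6-311+G(d,p) and 23.7 kcal/mol at ωB97M-V/def2-TZVP. The blind forecast of 18.0 kcal/mol for the barrier in enthalpy above the complex of the two partners at ωB97M-V/def2-TZVP//B3LYP-D3(BJ)/def2-SVP in the gas phase lies 5.7 kcal/mol under the calculated value.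

And the two ends of the path? The whole step comes out with a reaction energy of -48.6 kcal/mol in enthalpy between the minima at the two ends of the path at ωB97M-V/def2-TZVP//B3LYP-D3(BJ)/def2-SVP in the gas phase.

How far have the bonds come at the transition state? Charges are IAO charges and bond orders are Wiberg bond orders in the IAO basis, at B3LYP-D3(BJ)/def2-SVP. The two new bonds show a C5-C2 bond order of 0.25 at the transition state and an O9-C3 bond order of 0.38. The other three bonds whose computed order changes stand at a C5-S8 bond order of 1.36, a C2-C3 bond order of 2.45 and an S8-O9 bond order of 1.11, though S8-O9 is drawn as a single bond on both sides. C5-C2 has covered 26% of the way to its product bond order. O9-C3 has covered 32% of the way to its product bond order. On average the two forming bonds stand at 29% of their change in bond order. The blind forecast that the transition state would be central does not hold: the transition state is early.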